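`C[N:1](C)C.C=CC[CH2:7][Br:2]`

The question: follow the step below along its path, from the reactant end to the product end, and state where its transition state lies and how high its barrier is.

The bond to be made is N1-C7 and the bond to be broken is C7-Br2, in the reaction `C[N:1](C)C.C=CC[CH2:7][Br:2]>>C=CC[CH2:7][N+:1](C)(C)C.[Br-:2]`. The step drawn here, read from left to right, is a Menshutkin reaction (an amine with an alkyl halide).

On the left, N1 is bonded to three methyl groups and carries no formal charge. C7 is a methylene carbon that holds Br2, and it is bonded to one further carbon of a chain of four carbons. The other end of that chain holds a carbon-carbon double bond, which stands on both sides of the reaction as drawn and carries no label. On the right, N1 is bonded to four carbons, the three methyl carbons and C7, and bears a formal positive charge. Br2 stands alone as bromide, with a formal negative charge. The two partners are neutral as drawn and the two products carry opposite charges. C7 is the one atom shared by both bonds that change: on the left it holds Br2, and on the right it holds N1. The reaction therefore comes down to three labelled atoms, N1, C7 and Br2.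

To follow these atoms, two conventions are needed. As to energies, unless something else is named, an energy here is an electronic energy at B3LYP-D3(BJ)/ma-def2-SVP (with p functions on hydrogen) in a conductor-like polarizable continuum model of acetonitrile, and a barrier is counted from the complex of the two partners; the geometries were optimised in that medium too. As to bonds, the bond orders are of Wiberg's kind, in the IAO basis.

Watch N1, C7 and Br2 on the way up: 26% into the stretch of the path in which the bonds change, the electronic energy at B3LYP-D3(BJ)/ma-def2-SVP (with p functions on hydrogen) in a conductor-like polarizable continuum model of acetonitrile stands at 7.4 kcal/mol above the complex of the two partners; N1-C7 is 2.47 Å long (bond order 0.15), C7-Br2 is 2.30 Å long (0.68).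

The question asks two things of the transition state, its place and its height. Where does the transition state lie? The transition state comes at 39% of the stretch of the path in which the bonds change. How high is it? The calculation gives a barrier of 8.6 kcal/mol in electronic energy above the complex of the two partners at B3LYP-D3(BJ)/ma-def2-SVP (with p functions on hydrogen) in a conductor-like polarizable continuum model of acetonitrile. Beside it stands a barrier of 13.7 kcal/mol in electronic energy above the complex of the two partners at ωB97M-V/def2-TZVP//B3LYP-D3(BJ)/ma-def2-SVP (with p functions on hydrogen) in a conductor-like polarizable continuum model of acetonitrile.

How far have the two bond changes come at the transition state? Judged by how far the bond changes have come at the transition state, 37% on average (under 40% early, over 60% late), the transition state is early; the per cent of the stretch says where it lies on the way, which is another measure. The path runs in one stage.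

Then look again at N1-C7 and C7-Br2: 50% into the stretch of the path in which the bonds change, the electronic energy at B3LYP-D3(BJ)/ma-def2-SVP (with p functions on hydrogen) in a conductor-like polarizable continuum model of acetonitrile stands at 7.6 kcal/mol above the complex of the two partners; N1-C7 is 2.21 Å long (bond order 0.38), C7-Br2 is 2.53 Å long (0.39).

The point at 50% of that stretch is not the path's end: its energy stands 36.8 kcal/mol above the minimum at the product end of the path. In the calculation the step has a reaction energy in electronic energy between the minima at the two ends of the path at B3LYP-D3(BJ)/ma-def2-SVP (with p functions on hydrogen) in a conductor-like polarizable continuum model of acetonitrile that comes to -29.2 kcal/mol.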